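Student: How close can somebody come to the barrier and the transition state of this cycloaddition with nothing but the structures to go on?

Tutor: Let us take it in the order the forecaster met it. The forecaster could see the two structures, the bonds that change, the level, the medium and what was asked, and it had no number from the calculation. Partner A is `[N-:3]=[N+:7]=[N:8]c1cccc(C(F)(F)F)c1`, which bears N3, N7 and N8, and partner B is `C[C:4]#[C:9]Br`, which bears C4 and C9. Read the drawings first. N8 is the nitrogen that carries the aryl ring with its trifluoromethyl group, and N3 is the far end of the azide. C4 carries the methyl group and C9 carries the bromine. Two bonds must form, N8-C4 and N3-C9. The product is a five-membered ring with three nitrogen atoms and two carbon atoms.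

Now follow the reasoning. The forecaster judged that azides add slowly to an unactivated alkyne when heated, and it reasoned that bringing two molecules together should cost free energy as well. It thought the trifluoromethyl group would draw electron density from the azide. The forecaster assumed that bromine and methyl would polarize the alkyne only mildly, so neither frontier-orbital pairing should be strongly favored. From this the forecaster concluded with one figure for the barrier.

For the transition state, the forecaster reasoned that bromine should make C9 the more electrophilic end of the alkyne. It expected N3-C9 to be the shorter of the two new bonds. It expected N8-C4 to be the longer, with the aryl group on N8 and the methyl group on C4 in the way. The forecaster argued that the energy released in forming the product should put the transition state before the midpoint, and it judged the transition state early.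

So three questions stand open: the two lengths, the look of the transition state and the height of the barrier. Now the calculation, one item at a time, beginning with the path as a whole. Along the path the bonds change in one stage.

Take the new bonds one by one. The optimised structure has an N8-C4 distance of 2.30 Å at the transition state. The forecast of 2.30 Å for N8-C4 came out exactly right, which counts as a hit. The other new bond stands at an N3-C9 distance of 2.14 Å. The forecast of 2.15 Å for N3-C9 came out 0.01 Å too long, which counts as a hit. For scale, the path ends with an N8-C4 distance of 1.37 Å at the product end of the path and an N3-C9 distance of 1.35 Å.

Lengths alone leave the look of the transition state open, so we need a second measure. Charges are IAO charges and bond orders are Wiberg bond orders in the IAO basis, at B3LYP-D3(BJ)/def2-SVP. The saddle point carries an N8-C4 bond order of 0.23 at the transition state and an N3-C9 bond order of 0.30. Within the partners, the same structure has an N7-N3 bond order of 2.15 and a C4-C9 bond order of 2.45. How far have the new bonds come? N8-C4 stands at 19% of its change in bond order, and N3-C9 stands at 23% of its change in bond order. The two forming bonds have made 21% of their change in bond order on average. The blind forecast that the transition state would be early holds: the transition state is early.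

That brings us to the energies. Unless something else is named, an energy here is a free energy (harmonic, 1 atm) at ωB97M-V/def2-TZVP on geometries from B3LYP-D3(BJ)/def2-SVP in the gas phase, and a barrier is counted from the separated molecules. The step as a whole comes with a reaction energy of -56.4 kcal/mol in free energy (harmonic, 1 atm) between the separate, relaxed molecules of the two sides at ωB97M-V/def2-TZVP//B3LYP-D3(BJ)/def2-SVP in the gas phase.

Next look at the orbitals of the two molecules. The gap from the HOMO of partner A to the LUMO of partner B at B3LYP-D3(BJ)/def2-SVP, 7.1 eV, is larger than the gap from the HOMO of partner B to the LUMO of partner A at B3LYP-D3(BJ)/def2-SVP, 5.3 eV. At this level the gaps lie further apart than the forecaster's guess of no strongly favored pairing would suggest. Between the two molecules, partner A has taken up 0.03 e of charge at the transition state, and partner B has given up 0.03 e of charge at the transition state.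

Finally comes the climb, and we can split it into its parts. The 18.1 kcal/mol of electronic energy to distort partner A, the 11.3 kcal/mol of electronic energy to distort partner B and the electronic interaction energy of -13.6 kcal/mol between them add up to the barrier of 15.8 kcal/mol in electronic energy above the separated molecules at B3LYP-D3(BJ)/def2-SVP in the gas phase. In free energy, the step has to pass a barrier in free energy (harmonic, 1 atm) above the separated molecules at ωB97M-V/def2-TZVP//B3LYP-D3(BJ)/def2-SVP in the gas phase that comes to 33.7 kcal/mol. The blind forecast of 29.0 kcal/mol for the barrier in free energy (harmonic, 1 atm) above the separated molecules at ωB97M-V/def2-TZVP//B3LYP-D3(BJ)/def2-SVP in the gas phase came out 4.7 kcal/mol too low.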